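`C#[C:9][NH:3][C:5](=O)[OH:8]`

Four atoms make up the ring in which everything happens at the saddle point: N3, C5, O8 and C9. The starting molecule is `C#[C:9][NH:3][C:5](=O)[OH:8]`, an ethynyl group on the nitrogen of a carbamic acid. C9 is the alkyne carbon bonded to N3, N3 is bonded to the carboxyl carbon C5, and C5 carries the hydroxyl oxygen O8. The products are `O=[C:5]=[NH:3]` and `C#[C:9][OH:8]`.

Reading the bond changes off the drawings: the hydroxyl group moves over as a unit, with its hydrogen still on O8. O8-C9 forms. N3-C9 breaks. C5-O8 breaks. N3-C5 rises to a double bond. N3 keeps its hydrogen throughout, and the carbonyl oxygen on C5 and the terminal alkyne carbon stay outside the ring.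

Note to self on how the energies were obtained: the saddle point and the minima on both sides were optimised at B3LYP-D3(BJ)/def2-SVP, and every other level is a single point on those structures. Convention for all that comes below: the level is B3LYP-D3(BJ)/def2-SVP in the gas phase and the energies are given in electronic energy, unless something else is named; a barrier is counted from the minimum at the reactant end of the path.

Questions I want answered. What does the dispersion term do to the barrier of this step? What does going to the other level with its own basis set do to it? How high is the barrier at each of the three levels? And what is the reaction energy at each?

Shifts come before the barriers. On the dispersion term, at B3LYP-D3(BJ)/def2-SVP, in electronic energy, the D3(BJ) dispersion term moves the barrier, counted from the minimum at the reactant end of the path, by 0.4 kcal/mol, which counts as about the same. For the second change of level, in electronic energy in the gas phase, the change from B3LYP-D3(BJ)/def2-SVP to M06-2X/def2-TZVP//B3LYP-D3(BJ)/def2-SVP raises the barrier, counted from the minimum at the reactant end of the path, by 4.3 kcal/mol.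

Now the barriers themselves, in the same order of levels: keeping the structures of the saddle point and of the minima on both sides as B3LYP-D3(BJ)/def2-SVP gave them, the barrier in electronic energy above the minimum at the reactant end of the path in the gas phase is 80.3 kcal/mol at B3LYP-D3(BJ)/def2-SVP, 80.7 kcal/mol at B3LYP/def2-SVP and 84.5 kcal/mol at M06-2X/def2-TZVP.

Reaction energies, kept apart from the barriers. The geometry's own level yields a reaction energy of 24.0 kcal/mol in electronic energy between the minima at the two ends of the path at B3LYP-D3(BJ)/def2-SVP in the gas phase. With the dispersion term left out, the calculation has a reaction energy of 23.6 kcal/mol in electronic energy between the minima at the two ends of the path at B3LYP/def2-SVP//B3LYP-D3(BJ)/def2-SVP in the gas phase. The remaining single points come to a reaction energy of 23.4 kcal/mol in electronic energy between the minima at the two ends of the path at M06-2X/def2-TZVP//B3LYP-D3(BJ)/def2-SVP in the gas phase.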